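In `Clc1cccc(/[CH:6]=[CH:9]\[CH2:4][N:5]=[N+:8]=[N-:2])c1>>Clc1cccc([C@@H:6]([N:2]=[N+:8]=[N-:5])[CH:9]=[CH2:4])c1`, the bond to be made is N2-C6 and the bond to be broken is N5-C4. The step drawn here, read from left to right, is a [3,3]-sigmatropic shift of an allylic azide (Winstein rearrangement). The reactant is an allylic azide whose azide chain runs N5, N8, N2, with N5 bonded to the methylene carbon C4 and the formal negative charge on the terminal atom N2. C4 is bonded to C9, and C9 is joined by a double bond to C6. C6 bears one hydrogen and a benzene ring with a chlorine atom meta to the point of attachment; across the double bond this ring and C4 stand cis. In the product the azide chain is anchored at its other end: N2 is bonded to C6, and the formal negative charge stands on the terminal atom N5. C9-C6 drops to a single bond and C4-C9 rises to a double bond, leaving C4 as the methylene end of a vinyl group on C6. C6 now carries four different groups, namely hydrogen, the azide, the vinyl group and the chlorinated ring, and the product is drawn as a single enantiomer at that carbon. No structure was relaxed in a solvent model: each such model acts on the gas-phase geometries as they are; all barriers rest on electronic energies from B3LYP-D3(BJ)/def2-SVP; as its zero a barrier has the reactant at its lowest located minimum. For this step a barrier of 26.5 kcal/mol in the gas phase stands beside one of 25.3 kcal/mol in a conductor-like polarizable continuum model of acetonitrile: a change of -1.2 kcal/mol. In the class as counted, 140 steps, eight of ten shifts lie from -2.6 kcal/mol to -0.7 kcal/mol, around a median of -1.7 kcal/mol; this step is one of the counted; it lies within that span. With a further step of the class in view, the barrier in the conductor-like model of acetonitrile is estimated as the one in the gas phase less 1.7 kcal/mol; the margin that goes with the estimate is 1.0 kcal/mol, the span's greatest distance from the median; no error of a continuum model is in that margin, only the spread of the shift; the margin of this class is larger than half of its median shift (1.0 kcal/mol against 1.7 kcal/mol): in eight of ten counted steps the barrier shifts the same way, by -2.6 kcal/mol at one end and -0.7 kcal/mol at the other. This step's barrier by the rule is 26.5 kcal/mol less 1.7 kcal/mol, which is 24.8 kcal/mol, and the calculation in the conductor-like model of acetonitrile has 25.3 kcal/mol; the gap, 0.5 kcal/mol, lies inside the margin; had nothing been taken off, 1.2 kcal/mol would lie between the two.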